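`C(C)(C)(CO)[C@@H]1C[C@H]([N:2](Cc2ccccc2)CCC[CH2:3][Br:5])c2c(N1)ccc(c2)[N+](=O)[O-]`

The forecaster thought of the lone pair on N2 as soon as it saw `C(C)(C)(CO)[C@@H]1C[C@H]([N:2](Cc2ccccc2)CCC[CH2:3][Br:5])c2c(N1)ccc(c2)[N+](=O)[O-]>>[N+](=O)([O-])c1ccc2N[C@H](C(C)(CO)C)C[C@@H](c2c1)[N+:2]1(Cc2ccccc2)[CH2:3]CCC1.[Br-:5]`. What happens here is a ring closure in which an amine displaces bromide from its own chain. It reasoned that this lone pair would attack C3 from the back side and that bromide would leave as a ring closed. The forecaster reasoned that a neutral molecule turning into an ion pair would find nothing in the gas phase to ease the growing separation of charge. That should push the barrier up. Several things should pull the other way. Bromide should be a good leaving group, and C3 should be open to attack. The four-carbon tether should allow a reasonably collinear approach, though the new five-membered ring would bend that approach somewhat. The forecaster expected the alkyl amine nitrogen to be a fairly good nucleophile. The forecaster judged the nitro group too remote to matter much. The departing bromide might gain some electrostatic help from the positive ammonium region. The polar hydrogen of the ring amine might help too, and the hydroxyl group might do the same if the flexible side chain could reach. Closing the ring should freeze several rotors at an entropic price. The forecaster concluded with one figure for the barrier. For the geometry, the forecaster reasoned that bromide would have to stay fairly close in the gas phase and that the nitrogen would advance well inward. It guessed a clearly stretched C3-Br5 and an N2-C3 somewhat longer than the final bond.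

On to the calculation, one item at a time. A neural network potential named OrbMol v2 produced the coordinates and energies. Gas-phase free energy (298 K, 1 atm, low modes after Grimme) is meant, measured from the minimum at the start of the path. The ring closure faces a barrier of 31.0 kcal/mol. The blind guess of 22.0 kcal/mol for the barrier was 9.0 kcal/mol too low. Next comes a 5.6 kcal/mol reaction energy, between the path's two minima, where the products stay together as an ion pair. A single initial conformer underlies the barrier.

How far have the two bonds changed at the transition state? The bond orders are Wiberg's, from GFN2-xTB. The transition state has N2-C3 with a bond order of 0.35 at the saddle, beside C3-Br5 with a bond order of 0.53.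

Now the distances, beginning with the bond that breaks. The reactant has C3-Br5 measuring 1.95 Å at the reactant end of the path. The saddle point has C3-Br5 at 2.51 Å at the saddle point. The forecast of 2.60 Å for C3-Br5 ended up 0.09 Å too long.

Then the bond that forms. The product has N2-C3 of length 1.52 Å at the path's end. The saddle point has N2-C3 at 2.00 Å in the transition state. The guess of 2.05 Å for N2-C3 ended up 0.05 Å too long. The potential was built to copy ωB97M-V with def2-TZVPD. The uphill reaction energy belongs to the gas phase. A polar solvent stabilises the ammonium and bromide ions, and there such a ring closure runs downhill.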